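The question is how high the barrier of the step `C[CH:1]1N[C:4]1(N)[OH:8].[CH2:7]=[CH2:6]>>C[CH:1](N[C:4](N)=[O:8])[CH2:6][CH3:7]` stands and what its transition state looks like.

The forecaster thought that this would be a concerted group transfer, with a three-membered ring opening during the insertion of an alkene. Partner A is `C[CH:1]1N[C:4]1(N)[OH:8]`, which bears C1, H8, C4 and O8, and partner B is `[CH2:7]=[CH2:6]`, which bears C6 and C7. In partner A, the three-membered ring holds C1, C4 and a nitrogen. C4 carries the amino group and the hydroxyl group, and C1 carries the methyl group. C1-C4 and O8-H8 break, C1-C6 and C7-H8 form, C4-O8 rises to a double bond and C6-C7 drops to a single bond. H8 thus travels from O8 to C7. The reacting atoms O8, C4, C1, C6, C7 and H8 make up a ring of six atoms at the transition state.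

The forecaster reasoned that the opening ring and the new urea carbonyl would make the step strongly downhill, and that this would argue for an early saddle. It argued that cleaving a carbon-carbon sigma bond in concert with hydrogen transfer and attack on an unactivated alkene would be costly. The forecaster thought that partner B would offer no polarization, and that the methyl group on C1 would give only mild stabilization. It expected the barrier to come from that cost. The forecaster concluded that the difficulty of the cleavage would keep the saddle near the middle, so the transition state should be central. The hydrogen should stand roughly midway between O8 and C7, with O8-H8 stretched and C7-H8 still elongated.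

Now to the computed path. Unless something else is named, an energy here is an electronic energy at ωB97M-V/def2-TZVP on geometries from B3LYP-D3(BJ)/def2-SVP in the gas phase, and a barrier is counted from the complex of the two partners. The path has a single stage. The step as a whole has a reaction energy in electronic energy between the minima at the two ends of the path at ωB97M-V/def2-TZVP//B3LYP-D3(BJ)/def2-SVP in the gas phase that comes to -68.5 kcal/mol. For the climb to the saddle point the calculation has a barrier in electronic energy above the complex of the two partners at ωB97M-V/def2-TZVP//B3LYP-D3(BJ)/def2-SVP in the gas phase that comes to 47.1 kcal/mol. The blind forecast of 42.0 kcal/mol for the barrier in electronic energy above the complex of the two partners at ωB97M-V/def2-TZVP//B3LYP-D3(BJ)/def2-SVP in the gas phase was 5.1 kcal/mol too low.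

The migrating hydrogen comes next. Its old bond has O8-H8 measuring 0.97 Å at the reactant end of the path and O8-H8 measuring 1.12 Å at the transition state. The forecast of 1.15 Å for O8-H8 was 0.03 Å too long, which counts as a hit. Its new bond has C7-H8 measuring 1.10 Å at the product end of the path and C7-H8 measuring 1.50 Å at the transition state. The forecast of 1.45 Å for C7-H8 was 0.05 Å too short, which counts as a hit. Even so, the hydrogen stands nearer to O8 than the guess of roughly midway suggests. In the carbon skeleton, the optimised structures have C1-C4 measuring 1.49 Å at the reactant end of the path and C1-C4 measuring 1.96 Å at the transition state. The new carbon-carbon bond has C1-C6 measuring 1.54 Å at the product end of the path and C1-C6 measuring 2.35 Å at the transition state.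

How far each bond has come is a question for the bond orders. By bond order is meant the Wiberg bond order in the IAO basis, by charge the IAO charge, at B3LYP-D3(BJ)/def2-SVP. The two bonds to hydrogen carry an O8-H8 bond order of 0.55 at the transition state and a C7-H8 bond order of 0.30. The two skeleton bonds carry a C1-C4 bond order of 0.39 and a C1-C6 bond order of 0.35. The remaining pair shows a C4-O8 bond order of 1.24 and a C6-C7 bond order of 1.51. Across the partners, partner A has given up 0.12 e of charge at the transition state, and partner B has taken up 0.12 e of charge at the transition state. Among the frontier orbitals, the gap from the HOMO of partner A to the LUMO of partner B at B3LYP-D3(BJ)/def2-SVP, 6.5 eV, is smaller than the gap from the HOMO of partner B to the LUMO of partner A at B3LYP-D3(BJ)/def2-SVP, 8.5 eV.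

In terms of progress, O8-H8 stands at 35% of its change in bond order at the transition state, and C7-H8 stands at 30% of its change in bond order. At the transition state, O8-H8 and C7-H8 are about equally far along. Likewise, C1-C4 stands at 58% of its change in bond order at the transition state, and C1-C6 stands at 36% of its change in bond order. C1-C4 is further along than O8-H8 at the transition state. On average the four forming and breaking bonds stand at 40% of their change in bond order at the transition state. The blind forecast that the transition state would be central does not hold: the transition state is early.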